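`C[CH-:9]/[O+]=[C:4](/O)[CH3:3]`

Two bonds to one hydrogen have to change: C9-H3 forms and C3-H3 breaks. The reactant `C[CH-:9]/[O+]=[C:4](/O)[CH3:3]` carries a formal negative charge on C9 and a formal positive charge on the oxygen that links C9 to C4. C4 also bears a hydroxyl group and the methyl carbon C3, from which H3 departs. In the product `C[CH2:9]O[C:4](O)=[CH2:3]` both formal charges are gone. C9 is now a methylene carbon of an ethyl group, and C3 is a terminal methylene carbon. The bond C4-C3 rises to a double bond, and the oxygen between C9 and C4 is drawn with single bonds on both sides. The whole event is therefore the passage of H3 from C3 to C9 within one molecule, across the atoms C4 and oxygen that separate them.

Three questions are open. How high is the barrier for this transfer? Where on the path does the transition state lie? Do the two bonds to H3 change together or one after the other?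

Two conventions come in at this point. For the energies, the level is B3LYP-D3(BJ)/def2-SVP in the gas phase and the energies are given in electronic energy, unless something else is named; a barrier is counted from the minimum at the reactant end of the path. For the state of the bonds, by bond order is meant the Wiberg bond order in the IAO basis, by charge the IAO charge.

The place to look at is H3 itself, and its distances to the carbon it leaves and to the carbon it approaches, at the top of the energy profile. The computed path has this point: 58% into the stretch of the path in which the bonds change, the electronic energy at B3LYP-D3(BJ)/def2-SVP in the gas phase stands at 5.4 kcal/mol above the minimum at the reactant end of the path; C9-H3 is 1.73 Å long (bond order 0.30), C3-H3 is 1.26 Å long (0.63). The climb to it comes out as a 5.4 kcal/mol barrier in electronic energy above the minimum at the reactant end of the path at B3LYP-D3(BJ)/def2-SVP in the gas phase. A single-point energy on the same geometries yields a 2.2 kcal/mol barrier in electronic energy above the minimum at the reactant end of the path at ωB97M-V/def2-TZVP//B3LYP-D3(BJ)/def2-SVP in the gas phase.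

The location of the saddle point is then settled: the transition state comes at 58% of the stretch of the path in which the bonds change. In terms of the bonds, judged by how far the bond changes have come, the transition state is early.

Beyond the top, the thing to watch is again the pair of distances from H3 to C9 and to C3, now at the product end of the stretch, and the energy that belongs to them. There the calculation finds the following state of the molecule: 98% into the stretch of the path in which the bonds change, the electronic energy at B3LYP-D3(BJ)/def2-SVP in the gas phase stands at 31.4 kcal/mol below the minimum at the reactant end of the path; C9-H3 is 1.11 Å long (bond order 0.88), C3-H3 is 1.97 Å long (0.06).

What remains is the question of sequence for the two bonds to H3. On the form of the profile, the path has a single stage. As for the sequence, along the path C3-H3 and C9-H3 change together.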